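`CCC[N:5]1C[C@H:6]1C`

N5-H6 has to be made and C6-H6 has to be broken in `CCC[N:5]1C[C@H:6]1C>>CCC[NH+:5]1C[C-:6]1C`. The steps of one class all share one pattern of changing bonds between the same elements; in this step a hydrogen-nitrogen bond forms and a carbon-hydrogen bond breaks; the members are steps that start from one molecule, taken from two public data sets and computed anew. Membership goes by the changing bonds and by which of them share an atom, not by what else the molecule bears; the largest member has 9 non-hydrogen atoms.

The starting material, `CCC[N:5]1C[C@H:6]1C`, is an amine whose nitrogen stands in a three-membered ring. That ring holds N5, one methylene carbon and C6, and N5 and C6 are bonded directly to each other. N5 carries a straight propyl chain as its third substituent and has no hydrogen on it. C6 is the ring carbon with the branch: it carries a methyl group and H6, and the drawing marks it as a stereocentre. H6 is the one atom that changes partner, passing between two ring neighbours. In the product, `CCC[NH+:5]1C[C-:6]1C`, N5 bears the new N5-H6 bond and a formal positive charge. C6 bears no hydrogen, carries a formal negative charge, and has lost its stereo mark in the drawing.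

Electronic energies in the gas phase, barriers from the minimum at the reactant end of the path; both levels on geometries from B3LYP-D3(BJ)/def2-SVP. This step's barrier reads 77.2 kcal/mol at B3LYP-D3(BJ)/def2-SVP and 75.3 kcal/mol at ωB97M-V/def2-TZVP, a move by -1.9 kcal/mol. The 223 steps of its class computed alike show -0.8 kcal/mol in the median for that change, eight of ten between -2.2 kcal/mol and +1.9 kcal/mol: this step lies inside that span. The class's median move, -0.8 kcal/mol, is smaller than the allowance, so it is the allowance that counts; for a next step computed alike expect the barrier at ωB97M-V/def2-TZVP within 2.7 kcal/mol of its barrier at B3LYP-D3(BJ)/def2-SVP plus the class's median: eight of ten or more of the counted steps lay inside. With nothing added this step's barriers at B3LYP-D3(BJ)/def2-SVP and at ωB97M-V/def2-TZVP lie 1.9 kcal/mol apart; the sum with the median, 76.4 kcal/mol, is 1.1 kcal/mol off, within the allowance. This step is itself among the 223 steps counted.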